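The question: how far does the barrier of the step below differ between levels of theory on the same optimised structures?

At the saddle point of `COC(=O)C[N+:7](=[CH2:5])[O-:3].C/[CH:8]=[CH:2]\C(F)(F)F>>COC(=O)C[N:7]1[CH2:5][C@@H:8](C)[C@@H:2](C(F)(F)F)[O:3]1`, the reacting atoms form a ring of five: O3, N7, C5, C8 and C2. The transition state is endo, with the methyl group as the reference group. The step drawn here, read from left to right, is a 1,3-dipolar cycloaddition of a nitrone to an alkene.

In the drawn nitrone, N7 carries a formal positive charge and O3 a formal negative one. C5 is the methylene end, and N7 also bears the carbon chain with the ester group. In the alkene, C8 bears the methyl group and C2 the trifluoromethyl group. Two bonds form in the same step: C5-C8 and O3-C2. C5-N7 drops to a single bond, and so does C8-C2.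

The saddle point and the minima on both sides were optimised at B3LYP-D3(BJ)/def2-SVP in gas phase, and every other level is a single point on those structures. What does a change of basis set alone do to the barrier? What do the two levels with another functional and another basis set do to it? And how high is the barrier at each level?

For the energies, here the level is B3LYP-D3(BJ)/def2-SVP in the gas phase, energies are told in electronic energy and a barrier is measured from the separated molecules, save where something else is named.

Take the change of basis set alone. Set against B3LYP-D3(BJ)/def2-SVP, B3LYP-D3(BJ)/6-31G(d)//B3LYP-D3(BJ)/def2-SVP moves the barrier, counted from the separated molecules, by 0.6 kcal/mol: the two values count as about the same; both barriers are in electronic energy in the gas phase.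

Now comes another functional with another basis set. Set against B3LYP-D3(BJ)/def2-SVP, PBE0-D3(BJ)/def2-TZVP//B3LYP-D3(BJ)/def2-SVP raises the barrier, counted from the separated molecules, by 4.8 kcal/mol; both barriers are in electronic energy in the gas phase.

The third single point also changes both. Set against B3LYP-D3(BJ)/def2-SVP, ωB97X-D/def2-TZVP//B3LYP-D3(BJ)/def2-SVP raises the barrier, counted from the separated molecules, by 9.1 kcal/mol; both barriers are in electronic energy in the gas phase.

Now the barriers themselves, in the same order. The starting value is a 4.2 kcal/mol barrier at B3LYP-D3(BJ)/def2-SVP in the gas phase, in electronic energy, above the separated molecules. The basis-set change gives a 3.6 kcal/mol barrier at B3LYP-D3(BJ)/6-31G(d)//B3LYP-D3(BJ)/def2-SVP in the gas phase, in electronic energy, above the separated molecules. Next stands a 9.0 kcal/mol barrier at PBE0-D3(BJ)/def2-TZVP//B3LYP-D3(BJ)/def2-SVP in the gas phase, in electronic energy, above the separated molecules. The last of the single points gives a 13.3 kcal/mol barrier at ωB97X-D/def2-TZVP//B3LYP-D3(BJ)/def2-SVP in the gas phase, in electronic energy, above the separated molecules.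

What is the energy of the whole step from one side to the other? The calculation starts with a -35.9 kcal/mol reaction energy at B3LYP-D3(BJ)/def2-SVP in the gas phase, in electronic energy, between the separate, relaxed molecules of the two sides. The basis-set change gives a -37.4 kcal/mol reaction energy at B3LYP-D3(BJ)/6-31G(d)//B3LYP-D3(BJ)/def2-SVP in the gas phase, in electronic energy, between the separate, relaxed molecules of the two sides. Then comes a -35.4 kcal/mol reaction energy at PBE0-D3(BJ)/def2-TZVP//B3LYP-D3(BJ)/def2-SVP in the gas phase, in electronic energy, between the separate, relaxed molecules of the two sides. The last entry is a -33.9 kcal/mol reaction energy at ωB97X-D/def2-TZVP//B3LYP-D3(BJ)/def2-SVP in the gas phase, in electronic energy, between the separate, relaxed molecules of the two sides.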